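What happens to this ring when it comes apart, and what barrier stands in its way?

Start with the groups at the reacting atoms, in the reaction as drawn: `O=[c:7]1[o:6][n:1][c:3](-[c:8]2ccc(-c3ccccc3Cl)nc2)[o:9]1>>O=[C:7]=[O:6].Clc1ccccc1-c1cc[c:8]([N:1]=[C:3]=[O:9])cn1`. The step drawn here, read from left to right, is a loss of carbon dioxide from a dioxazolone to an isocyanate (the Lossen type).

Take the left side. It is one molecule, and its heterocycle is a five-membered ring. Going round that ring, C7 is bonded to O6, O6 to N1, N1 to C3, C3 to O9, and O9 back to C7. C7 carries a carbonyl oxygen outside the ring, and its other two neighbours are the ring oxygens O6 and O9. N1 bears no substituent: it is double-bonded to C3 in the drawing and singly bonded to O6. C3 carries the pyridine ring through C8. C8 is a carbon of that pyridine, one carbon removed from the pyridine nitrogen. Para to C8, on the carbon next to the pyridine nitrogen, sits a phenyl ring with a chlorine on the carbon beside the link between the two rings. Apart from C8, these two rings hold no reacting atom.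

Now the changes. Three bonds break: N1-O6, C7-O9 and C8-C3. One bond forms: C8-N1, so the pyridine carbon that was bonded to C3 ends up bonded to N1. C3-O9 rises to a double bond, and O6-C7 rises to a double bond.

Two molecules stand on the right. One is carbon dioxide, with C7 between O6 and its carbonyl oxygen. The other is the isocyanate, in which C8 bears N1, N1 is double-bonded to C3, and C3 is double-bonded to O9.

In this class one molecule passes through the saddle point; level, geometries and harmonic frequencies: B3LYP-D3(BJ)/def2-SVP, gas phase; both barriers count from the reactant at its lowest located minimum. Vibrations keep half a quantum each even at absolute zero: the zero-point energy; its change on the way to the saddle point goes into the barrier. This reaction's barrier: 42.2 kcal/mol in electronic energy, 38.9 kcal/mol with zero-point energy; the correction is -3.3 kcal/mol. 233 reactions counted for the class: a median correction of -3.2 kcal/mol, four in five between -3.3 kcal/mol and -3.0 kcal/mol. Taking 3.2 kcal/mol off the electronic barrier of each of these reactions gave the one with zero-point energy to within 0.2 kcal/mol in at least four cases in five: the margin to keep. Here: 39.0 kcal/mol with the median correction, 38.9 kcal/mol by the calculation: 0.1 kcal/mol apart, inside the margin.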